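A: This is the step: `[Au+:1]<-1(<-[P:3](C)(C)c2ccccc2)<-[C:2](#[C:4]1c1c([NH2:5])nc(=O)n([C@@H]2[C@@H](O)[C@H](O)[C@@H](O)CN2C(=O)OC(C)(C)C)c1)C>>[Au:1]([C:4]1c2cn([C@H]3N(C(OC(C)(C)C)=O)C[C@H](O)[C@@H](O)[C@@H]3O)c(nc2[NH2+:5][C:2]=1C)=O)<-[P:3](C)(c1ccccc1)C`. By the drawing, C2-N5 forms while Au1-C2 breaks.

B: What happens here is the attack of an ortho heteroatom on an aryl alkyne bound to gold.

A: What sits on the metal?

B: In the starting complex Au1 bears dimethylphenylphosphine. Au1 also holds C2 and C4 of the alkyne side-on. C2 carries a methyl group, and C4 sits on the pyrimidinone ring. N5 is the amino nitrogen on the ring carbon next to the one holding C4.

A: The origin of the geometries and energies is OrbMol v2, a neural network potential.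

B: What charge does the whole carry?

A: The complex carries one positive charge in all, and no counterion was included.

B: The forecaster was given the structures, the type of step, the method and a remark on the start, and no number. The forecaster reasoned that the small, fairly electron-rich phosphine left the cationic gold a moderately strong acceptor with little steric resistance, and that the gold had to slip toward C4 to accept attack at C2. It took the methyl on C2 to stabilise developing positive charge there, at the cost of some crowding. It judged N5 a poor nucleophile, with its lone pair spread into the electron-poor ring, and it saw that the nitrogen had to twist out of conjugation while the rigid alkyne bent. From these hurdles it expected a real barrier, above that of a normal amine, and a fairly late saddle point. In the product it found a positively charged nitrogen with no base to remove a proton, attached to an electron-withdrawing ring that housed the charge poorly. It weighed the new carbon-nitrogen sigma bond against lost amidine resonance and ring strain, and it settled on a roughly balanced, slightly downhill step.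

A: What is the barrier?

B: OrbMol v2 approximates ωB97M-V/def2-TZVPD, and a small network taught at that level on similar steps corrected its electronic energies. Zero-point energy is left out of the electronic energies. Gas-phase electronic energy is meant, measured from the starting minimum, save where noted. The step needs a climb of 23.5 kcal/mol in electronic energy to the saddle point. One starting conformer lies behind the barrier. On the barrier in electronic energy the forecaster said 19.0 kcal/mol, which is 4.5 kcal/mol too low.

A: And the overall energy change?

B: Counted from the start, the final form is 6.5 kcal/mol higher in electronic energy. The guess of -3.0 kcal/mol for the end minus the start in electronic energy lay 9.5 kcal/mol too low. The final form then faces a barrier that comes to 17.0 kcal/mol in electronic energy for the way back.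

A: And in free energy?

B: The step carries an activation barrier of 24.9 kcal/mol in free energy (298 K, one atmosphere, low modes after Grimme). In free energy at 298 K, end minus start is 10.7 kcal/mol. The correction enters the electronic energy only, and the thermal terms are the potential's own.

A: What of the forming bond?

B: C2-N5 runs from 2.22 Å at the saddle point to 1.53 Å after the step. On C2-N5 at the transition state the forecaster said 2.00 Å, which is 0.22 Å too short.

A: And the breaking bond?

B: Au1-C2 goes from 2.30 Å before the step to 2.96 Å in the transition structure and to 3.18 Å after the step. On Au1-C2 at the transition state the forecaster said 2.75 Å, which is 0.21 Å too short.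

A: And the alkyne carbons?

B: Au1-C4 runs from 2.28 Å through 2.10 Å in the transition state to 2.07 Å. C4-C2 moves from 1.23 Å through 1.27 Å in the transition structure to 1.33 Å.

A: What do the angles do?

B: The angle Au1-C4-C2 is 75° before the step, 121° at the transition state and 137° after the step. The angle P3-Au1-C4 is 164° in the transition structure and 163° after the step.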